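In `C[C:6]([CH3:2])=[C:4](C)[C:5](C#N)=[O:3]>>C[C:6](=[CH2:2])/[C:4](C)=[C:5](/C#N)[OH:3]`, H2-O3 has to form and H2-C2 has to break. H2 starts on C2, a methyl carbon attached to C6, and ends on O3, the carbonyl oxygen attached to C5. The heavy atoms between these two ends are C6, C4 and C5: in the reactant C6 is double-bonded to C4, and C4 is joined to C5 by a single bond. In the product as drawn, C2-C6 rises to a double bond, C4-C5 rises to a double bond, C6-C4 drops to a single bond and C5-O3 drops to a single bond. The second methyl group on C6, the methyl group on C4 and the cyano group on C5 keep their drawn connections. The step drawn here, read from left to right, is a [1,5] sigmatropic shift of hydrogen from a methyl group, cis to the carbonyl group, to the oxygen of an enone or enal, giving a dienol.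

The saddle point and the minima on both sides were optimised at B3LYP-D3(BJ)/def2-SVP in gas phase, and each further level below is a single point on those geometries. How high is the barrier for carrying H2 from C2 to O3? How far does that number differ from level to level, and what does each level give for the energy between reactant and product?

What follows is electronic energy at B3LYP-D3(BJ)/def2-SVP in the gas phase, with each barrier counted from the reactant at its lowest located minimum, wherever nothing else is named. For the transfer of H2 from C2 to O3, the calculation gives a barrier of 25.3 kcal/mol in electronic energy above the reactant at its lowest located minimum at B3LYP-D3(BJ)/def2-SVP in the gas phase. The two ends of the step are separated by a reaction energy that comes to 7.3 kcal/mol in electronic energy between the reactant and the product, each at its lowest located minimum at B3LYP-D3(BJ)/def2-SVP in the gas phase.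

The next level differs from this one in its basis set alone. Its single point yields a barrier of 26.2 kcal/mol in electronic energy above the reactant at its lowest located minimum at B3LYP-D3(BJ)/def2-TZVP//B3LYP-D3(BJ)/def2-SVP in the gas phase. For the two ends, the same calculation has a reaction energy that comes to 6.0 kcal/mol in electronic energy between the reactant and the product, each at its lowest located minimum at B3LYP-D3(BJ)/def2-TZVP//B3LYP-D3(BJ)/def2-SVP in the gas phase. With B3LYP-D3(BJ)/def2-SVP as the reference, B3LYP-D3(BJ)/def2-TZVP//B3LYP-D3(BJ)/def2-SVP moves the barrier, counted from the reactant at its lowest located minimum, by no more than 0.9 kcal/mol, in electronic energy in the gas phase: the two values count as about the same.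

The level after that keeps this basis set and brings in another functional. Its single point comes out with a barrier of 24.1 kcal/mol in electronic energy above the reactant at its lowest located minimum at PBE0-D3(BJ)/def2-TZVP//B3LYP-D3(BJ)/def2-SVP in the gas phase. Reactant and product are separated here by a reaction energy that comes to 5.3 kcal/mol in electronic energy between the reactant and the product, each at its lowest located minimum at PBE0-D3(BJ)/def2-TZVP//B3LYP-D3(BJ)/def2-SVP in the gas phase. With B3LYP-D3(BJ)/def2-SVP as the reference, PBE0-D3(BJ)/def2-TZVP//B3LYP-D3(BJ)/def2-SVP gives a barrier, counted from the reactant at its lowest located minimum, that is 1.2 kcal/mol lower, in electronic energy in the gas phase.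

A further functional on the same basis set completes the series. The computed step now has a barrier of 28.5 kcal/mol in electronic energy above the reactant at its lowest located minimum at ωB97M-V/def2-TZVP//B3LYP-D3(BJ)/def2-SVP in the gas phase. Its two ends stand apart by a reaction energy that comes to 5.8 kcal/mol in electronic energy between the reactant and the product, each at its lowest located minimum at ωB97M-V/def2-TZVP//B3LYP-D3(BJ)/def2-SVP in the gas phase. With B3LYP-D3(BJ)/def2-SVP as the reference, ωB97M-V/def2-TZVP//B3LYP-D3(BJ)/def2-SVP gives a barrier, counted from the reactant at its lowest located minimum, that is 3.2 kcal/mol higher, in electronic energy in the gas phase.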